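Question: for the shift of the hydroxyl group in `C=C(O)C(N)=C(C)C` that gives `C=C=C(N)C(C)(C)O`, how high is the barrier, and how does the number differ among the levels of theory applied to it?

Answer. The bonds come from the labelled reaction `C=[C:6]([OH:5])[C:4](N)=[C:9](C)C>>C=[C:6]=[C:4](N)[C:9](C)(C)[OH:5]`. The hydroxyl oxygen O5 sits on C6 in the reactant and on C9 in the product. C6-O5 breaks and C9-O5 forms. Between the two carbons stands C4, which bears the amino group. C4-C9 drops to a single bond, and C4-C6 rises to a double bond. C6 keeps its double bond to the terminal methylene carbon throughout, so in the product it carries two double bonds, while C9 holds two methyl groups and the hydroxyl group.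

At the saddle point the reacting atoms O5, C6, C4 and C9 form a ring of four atoms. The oxygen passes from one end of the three-carbon chain to the other while C4 stays bonded to both ends.

How high does such a four-membered saddle point lie above the reactant? Is the product minimum above or below the reactant minimum? How does each answer differ when the energy is taken again at other levels?

The convention for the energies comes first: the level is B3LYP-D3(BJ)/def2-SVP in the gas phase and the energies are given in electronic energy, unless something else is named; a barrier is counted from the minimum at the reactant end of the path. The saddle point and both minima were optimised at the level just named, and every other level is a single point on those structures. For the height of the saddle point, with the saddle point and the minima on both sides kept as optimised at B3LYP-D3(BJ)/def2-SVP, the barrier in electronic energy above the minimum at the reactant end of the path in the gas phase comes to 76.9 kcal/mol at B3LYP-D3(BJ)/def2-SVP, 78.6 kcal/mol at M06-2X/def2-TZVP and 75.3 kcal/mol at ωB97M-V/def2-TZVP. Between the two minima, the geometry's own level gives a 17.0 kcal/mol reaction energy in electronic energy between the minima at the two ends of the path at B3LYP-D3(BJ)/def2-SVP in the gas phase.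

Now the other two levels, one by one. As for the barrier, set against B3LYP-D3(BJ)/def2-SVP, M06-2X/def2-TZVP//B3LYP-D3(BJ)/def2-SVP raises the barrier, counted from the minimum at the reactant end of the path, by 1.8 kcal/mol, both in electronic energy in the gas phase. Reactant and product are separated here by a 14.2 kcal/mol reaction energy in electronic energy between the minima at the two ends of the path at M06-2X/def2-TZVP//B3LYP-D3(BJ)/def2-SVP in the gas phase. Turning to the remaining level, set against B3LYP-D3(BJ)/def2-SVP, ωB97M-V/def2-TZVP//B3LYP-D3(BJ)/def2-SVP lowers the barrier, counted from the minimum at the reactant end of the path, by 1.5 kcal/mol, both in electronic energy in the gas phase. For the two ends of the path the single points yield a 14.2 kcal/mol reaction energy in electronic energy between the minima at the two ends of the path at ωB97M-V/def2-TZVP//B3LYP-D3(BJ)/def2-SVP in the gas phase.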